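`[NH2+]=[C-:4][O:7]/[CH:9]=[CH:1]/O`

Two bonds have to break and one has to form. H1-C1 breaks and O7-C9 breaks, while C4-H1 forms; in the same step C4-O7 rises to a double bond, C1-C9 rises to a triple bond and the bond between C4 and the nitrogen drops to a single bond. The whole change is written `[NH2+]=[C-:4][O:7]/[CH:9]=[CH:1]/O>>N[CH:4]=[O:7].O[C:1]#[CH:9]`.

The starting molecule `[NH2+]=[C-:4][O:7]/[CH:9]=[CH:1]/O` is a chain. The carbon C4 carries a formal negative charge and stands beside a positively charged nitrogen. C4 is bonded to O7, O7 to C9, and C9 is doubly bonded to C1, which bears a hydroxyl group and the hydrogen H1. The hydrogen therefore has to travel from one end of this chain to the other, and the chain is cut at O7-C9. The fragments are `N[CH:4]=[O:7]`, which keeps C4, O7 and the migrated H1, and `[CH:9]#[C:1]O`, which keeps C1 and C9. At the saddle point the reacting atoms form a ring of five atoms: C4, O7, C9, C1 and H1.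

What the drawn structures leave open is a matter of energy. How high does the saddle point lie above the reactant minimum? How does the number differ when the same stationary points are evaluated at another level? A convention is needed for any answer: the level is B3LYP-D3(BJ)/def2-SVP in the gas phase and the energies are given in electronic energy, unless something else is named; a barrier is counted from the minimum at the reactant end of the path.

The saddle point and the minima on both sides were optimised once, and each further level enters as a single point on those structures. For the barrier, keeping the structures of the saddle point and of the minima on both sides as B3LYP-D3(BJ)/def2-SVP gave them, the barrier in electronic energy above the minimum at the reactant end of the path in the gas phase is 41.1 kcal/mol at B3LYP-D3(BJ)/def2-SVP, 41.3 kcal/mol at B3LYP/def2-SVP and 47.6 kcal/mol at M06-2X/def2-TZVP.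

The energy balance of the fragmentation is a separate question. At the geometry's own level the step has a reaction energy in electronic energy between the minima at the two ends of the path at B3LYP-D3(BJ)/def2-SVP in the gas phase that comes to -6.4 kcal/mol. The calculation then yields a reaction energy in electronic energy between the minima at the two ends of the path at B3LYP/def2-SVP//B3LYP-D3(BJ)/def2-SVP in the gas phase that comes to -7.6 kcal/mol. The remaining level gives a reaction energy in electronic energy between the minima at the two ends of the path at M06-2X/def2-TZVP//B3LYP-D3(BJ)/def2-SVP in the gas phase that comes to -7.1 kcal/mol.

The shifts of the barrier against the geometry's own level come next, in the same order of levels. For this saddle point, in electronic energy in the gas phase, the change from B3LYP-D3(BJ)/def2-SVP to B3LYP/def2-SVP//B3LYP-D3(BJ)/def2-SVP moves the barrier, counted from the minimum at the reactant end of the path, by 0.2 kcal/mol, which counts as about the same. For the other level, in electronic energy in the gas phase, the change from B3LYP-D3(BJ)/def2-SVP to M06-2X/def2-TZVP//B3LYP-D3(BJ)/def2-SVP raises the barrier, counted from the minimum at the reactant end of the path, by 6.5 kcal/mol.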